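The bonds that have to be made and broken stand in the drawing `C=C/[CH:5]=[C:4](C(OC)OC)\[CH:2]=[CH:9]/[CH3:8]>>C=C[CH2:5]/[C:4](C(OC)OC)=[CH:2]\[CH:9]=[CH2:8]`: H8-C5 forms and H8-C8 breaks. As drawn, from left to right, this step is a [1,5]-sigmatropic hydrogen shift. In the drawn structures C8 starts as a methyl carbon and ends as a methylene end, with the former H8 now on C5. Along the chain between them, C8-C9 rises to a double bond and C2-C4 rises to a double bond; C9-C2 drops to a single bond and C4-C5 drops to a single bond. C4 carries the carbon with the two methoxy groups throughout. How high is the saddle point for this transfer of H8? Which kind of energy is being quoted when a height is named, and from which minimum is it counted?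

The setting, unless another is named: electronic energy, ωB97M-V/def2-TZVP//B3LYP-D3(BJ)/def2-SVP, the gas phase, with a barrier measured from the reactant at its lowest located minimum. In that setting the calculation finds a 41.6 kcal/mol barrier in electronic energy above the reactant at its lowest located minimum at ωB97M-V/def2-TZVP//B3LYP-D3(BJ)/def2-SVP in the gas phase. Zero-point energy is the next term on the ladder, and with it the count comes to a 38.7 kcal/mol barrier in electronic energy with zero-point energy above the reactant at its lowest located minimum at ωB97M-V/def2-TZVP//B3LYP-D3(BJ)/def2-SVP in the gas phase. Going from electronic energy to electronic energy with zero-point energy at B3LYP-D3(BJ)/def2-SVP in the gas phase lowers the barrier, counted from the reactant at its lowest located minimum, by 2.9 kcal/mol.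

The enthalpy of activation is the enthalpy of the transition state minus that of the reactant, which puts zero-point and thermal vibrational energy on top of the electronic energy. The next rung is a 38.0 kcal/mol barrier in enthalpy above the reactant at its lowest located minimum at ωB97M-V/def2-TZVP//B3LYP-D3(BJ)/def2-SVP in the gas phase. Going from electronic energy to enthalpy at B3LYP-D3(BJ)/def2-SVP in the gas phase lowers the barrier, counted from the reactant at its lowest located minimum, by 3.6 kcal/mol.

Free energy comes next, and the harmonic treatment of the vibrations yields a 39.1 kcal/mol barrier in free energy (harmonic, 1 atm) above the reactant at its lowest located minimum at ωB97M-V/def2-TZVP//B3LYP-D3(BJ)/def2-SVP in the gas phase. Going from electronic energy to free energy (harmonic, 1 atm) at B3LYP-D3(BJ)/def2-SVP in the gas phase lowers the barrier, counted from the reactant at its lowest located minimum, by 2.5 kcal/mol. The low modes are then handled separately, and the calculation arrives at a 39.2 kcal/mol barrier in free energy (low modes after Grimme, 1 atm) above the reactant at its lowest located minimum at ωB97M-V/def2-TZVP//B3LYP-D3(BJ)/def2-SVP in the gas phase. Going from electronic energy to free energy (low modes after Grimme, 1 atm) at B3LYP-D3(BJ)/def2-SVP in the gas phase lowers the barrier, counted from the reactant at its lowest located minimum, by 2.4 kcal/mol. The standard state is the last variable on this ladder: the harmonic treatment has a 39.1 kcal/mol barrier in free energy (harmonic, 1 M) above the reactant at its lowest located minimum at ωB97M-V/def2-TZVP//B3LYP-D3(BJ)/def2-SVP in the gas phase, and the low-mode treatment has a 39.2 kcal/mol barrier in free energy (low modes after Grimme, 1 M) above the reactant at its lowest located minimum at ωB97M-V/def2-TZVP//B3LYP-D3(BJ)/def2-SVP in the gas phase.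

One question remains, the zero of the count. The minimum at the reactant end of the path is a starting point of its own, and from there the climb is a 38.4 kcal/mol barrier in electronic energy above the minimum at the reactant end of the path at ωB97M-V/def2-TZVP//B3LYP-D3(BJ)/def2-SVP in the gas phase.

Where does the step lead? The step shows a 3.9 kcal/mol reaction energy in electronic energy between the minima at the two ends of the path at B3LYP-D3(BJ)/def2-SVP in the gas phase. The calculation also has a 2.2 kcal/mol reaction energy in electronic energy between the minima at the two ends of the path at ωB97M-V/def2-TZVP//B3LYP-D3(BJ)/def2-SVP in the gas phase.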